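Which bonds between labelled atoms have to be made and broken in `C/[N:4]=[CH:5]/[CH-:1][N+:9]#[C:7]c1ccc(Cl)cc1>>C[n:4]1[cH:5][cH:1][n:9][c:7]1-c1ccc(Cl)cc1`?

As drawn, from left to right, this step is a ring closure of a C-imidoyl nitrile ylide to an imidazole.

One bond is new on the product side: C7-N4 forms. No bond is gone as drawn.

What becomes of the bonds that are drawn on both sides? C7-N9 is a triple bond on the left and, with the ring written in localised bonds, a double bond on the right. C5-N4 drops to a single bond. C1-C5 rises to a double bond.

What is each molecule? The reactant is one open chain that carries both reacting ends. N4 is the nitrogen of a carbon-nitrogen double bond at one end, and C7 is the carbon of a carbon-nitrogen triple bond at the other. Two formal charges stand in the chain: minus on C1 and plus on N9. The product is a neutral imidazole, one molecule again. Its ring has five members, and it bears no formal charge.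

What sits at the reacting atoms? N4 carries a methyl group on both sides, and on the right it is a ring nitrogen with three bonds to carbon. C7 carries a chlorophenyl group, with the chlorine para to the point of attachment. C5 and C1 each carry one hydrogen.

Energies, geometries and harmonic frequencies alike come from B3LYP-D3(BJ)/def2-SVP, gas phase; for both reaction energies the reactant side's energy is taken off the product side's: a difference between the reactant and the product, each at its lowest located minimum; throughout this class one molecule becomes another. This step has an electronic reaction energy of -58.4 kcal/mol; with zero-point energy it stands at -55.3 kcal/mol: a correction of +3.1 kcal/mol. Every vibration keeps some energy even at absolute zero, its zero-point energy, and the correction is the change of that energy; the number of molecules stays the same, so no free motion is traded for vibration: the correction comes from vibrations that have grown stiffer or softer. Taking every class together, over 17,607 computed steps in which one molecule becomes another, none larger than 26 non-hydrogen atoms, the correction has a median of 0.0 kcal/mol, and four in five lie between -0.9 kcal/mol and +1.9 kcal/mol; for any such step of a class not counted here the rule by the count of molecules lets the electronic reaction energy stand as the estimate; margin 1.9 kcal/mol. Taken by itself, this class has 77 counted steps with a median correction of +3.0 kcal/mol, and +2.7 kcal/mol to +3.3 kcal/mol holds four in five; this step's own correction lies inside that range. The class's rule gives a further step's reaction energy with zero-point energy as its electronic reaction energy plus 3.0 kcal/mol, and its margin is 0.3 kcal/mol, that range's farthest reach from its median, which covers at least four in five of the counted steps; a margin here is on the correction alone, not on the reaction energy's own accuracy. Here the rule by the count of molecules leaves -58.4 kcal/mol as it stands, and the calculation gives -55.3 kcal/mol: a gap of 3.1 kcal/mol, outside that rule's margin of 1.9 kcal/mol. By the class's median, -58.4 kcal/mol plus 3.0 kcal/mol, the estimate for this step is -55.4 kcal/mol: a gap of 0.1 kcal/mol to the computed -55.3 kcal/mol, inside the class's margin of 0.3 kcal/mol; on this step the class's rule is the closer of the two. On the same geometries the more reliable ωB97M-V/def2-TZVP gives this step an electronic reaction energy of -66.2 kcal/mol.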